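The step is drawn as `C[N:2](C[CH:5](O)[OH:8])[CH:6]=[O:10]>>C[N:2](C[C:5](O)=[O:8])[CH2:6][OH:10]`. What is the reactant? It is a formamide: the formyl group on N2 has C6 as its carbon, with a double bond to O10 and one hydrogen of its own. N2 also bears a methyl group and a methylene group. That methylene group carries C5, the carbon of a geminal diol, which holds two hydroxyl groups and H5; O8 and H8 form one of those hydroxyl groups.

A carbon-hydrogen bond forms, a hydrogen-oxygen bond forms, a carbon-hydrogen bond breaks, a hydrogen-oxygen bond breaks, a carbon-oxygen single bond becomes a double bond and a carbon-oxygen double bond becomes a single bond: this pattern the step shares with the other members of its class, steps that start from one molecule, all from two public data sets, all recomputed at one level. Of a structure only the changing bonds, and which of them have an atom in common, decide on membership; 10 non-hydrogen atoms is the largest member's size.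

Which bonds are lost at the diol carbon? C5-H5 breaks and O8-H8 breaks, while C5-O8 rises to a double bond.

Where do the two hydrogens end up? H5 is taken up by the formyl carbon, where C6-H5 forms. H8 is taken up by the formyl oxygen, where O10-H8 forms, and C6-O10 drops to a single bond.

How are the reacting atoms linked at the saddle point? Six of the seven named atoms form a ring there: C5, H5, C6, O10, H8 and O8. N2 lies outside it.

What is new in the product, `C[N:2]([CH2:6][OH:10])C[C:5](=[O:8])O`? C5 now bears a doubly bonded O8 and a hydroxyl group, which makes a carboxylic acid. C6 is now a hydroxymethyl carbon on N2, bearing the former H5, its original hydrogen and the hydroxyl group of O10.

The two barriers are taken from the minimum at the reactant end of the path; one level serves throughout, B3LYP-D3(BJ)/def2-SVP, for geometries and harmonic frequencies too; free energies are for an ideal gas at 1 atm, 298.15 K; in this class one molecule passes through the saddle point. To reach a free energy of activation the electronic barrier is corrected for zero-point energy, for thermal enthalpy and, through minus the temperature times its change, for entropy. This step's barrier: 52.1 kcal/mol in electronic energy, 48.7 kcal/mol in free energy; the correction is -3.4 kcal/mol. 76 steps counted for the class: a median correction of -3.2 kcal/mol, four in five between -4.3 kcal/mol and -2.5 kcal/mol; this step's correction lies inside that range. Taking 3.2 kcal/mol off the electronic barrier of each of these steps gave the one in free energy to within 1.1 kcal/mol in at least four cases in five: the margin to keep. Tried on this step: 52.1 kcal/mol with 3.2 kcal/mol taken off comes to 48.9 kcal/mol; the calculation gives 48.7 kcal/mol: 0.2 kcal/mol off, inside the margin.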